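Next to the moving bond of `Cc1c(C2CC2)nc2cc[c:3]([NH:7][C:5](=[O:1])[c:2]3ncc(-c4ccc(F)cc4)c[n:6]3)cn12` (case A), C5 carries the carbonyl oxygen O1 and the ring carbon C2 of a pyrimidine, and N7 carries H7 and the ring carbon C3 of a fused imidazopyridine. C2 lies between the ring nitrogens of the pyrimidine, one of which is N6, and the far end of that ring bears a fluorophenyl group. The fused system bears a methyl and a cyclopropyl group on its imidazole portion, well away from the axis.

Next to the moving bond of `c1cnc(-c2cn[c:12]([NH:14][C:9](=[O:8])[CH2:10]Nc3ccc4[nH]ncc4c3)[cH:11]c2)cn1` (case B), C9 carries the carbonyl oxygen O8 and the methylene carbon C10, and N14 carries H14 and the ring carbon C12 of a pyridine. C12 is bonded to the pyridine nitrogen and to C11, and the ring carbon opposite C12 bears a pyrazine. C10 leads through an amine nitrogen to an indazole.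

At the moving part the drawings share one unit: a carbonyl carbon bonded to an amide nitrogen, which holds one hydrogen and one aromatic ring carbon. They part at the remaining substituent of the carbonyl carbon, an aromatic carbon with neighbouring ring nitrogens in case A and a methylene carbon in case B. They part again at the ring on the amide nitrogen: C3 has only carbon neighbours in its ring, whereas C12 has a ring nitrogen beside it.

The step, each time, is a rotation about the bond from carbon to nitrogen of an N-aryl amide. The answer takes each molecule in turn, beginning at the axis and moving outward to the atoms around it. Behind coordinates and energies stands OrbMol v2, which is a neural network potential. The points named along each path are the first minimum, the transition state and the second minimum. Barriers start from the first minimum, as gas-phase electronic energy. The calculation yields a 23.1 kcal/mol barrier for case A. One starting conformer of each molecule was followed. The second minimum of case A sits 6.7 kcal/mol above the first. C3 and H7 of case A trade places: C3 is on the side of O1 in the first minimum, H7 in the second minimum. C5-N7 of case A moves from 1.36 Å through 1.45 Å in the transition state to 1.36 Å. The pyrimidine ring supplies the partner of the next distance. H7···N6 of case A goes from 2.1 Å in the first minimum to 3.7 Å in the transition structure and to 3.9 Å in the second minimum. The rotation is shared with the rings on each side of the amide. C3-N7 of case A turns as well on the way, and a turn about C5-C2 of case A comes with the motion.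

The second drawing runs through the same sequence. Here the path makes a climb of 16.5 kcal/mol to the saddle point for case B, and the end of case B lies 4.7 kcal/mol above the start. The profile then gives a barrier of 11.8 kcal/mol for the way back of case B. C12 and H14 of case B trade places: C12 is on the side of O8 in the first minimum, H14 in the second minimum. At the transition state C12 and H14 of case B straddle the carbonyl plane and lean toward O8. At the saddle point the dihedral angle O8-C9-N14-H14 of case B comes to 65°; it is about 180° in the first minimum and about 15° in the second minimum. C9-N14 of case B moves from 1.37 Å through 1.44 Å at the saddle point to 1.38 Å. The total of the bond angles around N14 of case B moves from 360° through about 345° in the transition state to 359°. C9-O8 of case B is 1.21 Å in the first minimum, 1.20 Å at the saddle and 1.21 Å in the second minimum. N14-C12 of case B turns as well on the way: the twist about N14-C12 (zero when flat) of case B reads about 30° at the transition state, against about 0° in the first minimum and about 35° in the second minimum.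

Which of the two axes carries the higher barrier? The barrier of case A is 6.6 kcal/mol higher than that of case B. The fluorophenyl pyrimidine end of one drawing and the pyrazine and indazole ends of the other sit on different frameworks. These molecules differ in more than the groups beside the axis. A word on the paths completes the answer. A single transition state was located for each molecule, and others may exist. A word on the energies ends it. The potential imitates ωB97M-V in def2-TZVPD.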